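At the reactant end of the path the four-membered ring is still closed, and the step as drawn is `Brc1ccc([C@@H:8]2[CH:1]=[CH:5][O:4]2)cc1>>Brc1ccc(/[CH:8]=[CH:1]\[CH:5]=[O:4])cc1`. As drawn, from left to right, this step is a four-electron ring opening of a 2H-oxete. The reactant, `Brc1ccc([C@@H:8]2[CH:1]=[CH:5][O:4]2)cc1`, is a four-membered ring of one oxygen and three carbons. In the labelled drawing O4 is bonded to C5 and to C8, C5 is joined to C1 by a double bond, and C1 is bonded to C8, which closes the ring. C8 is the saturated ring carbon: it carries one hydrogen and a benzene ring with bromine in the para position, while C5 and C1 carry one hydrogen each. The product, `[O:4]=[CH:5]/[CH:1]=[CH:8]\c1ccc(Br)cc1`, is an open chain: the same four atoms now run from C8 through C1 and C5 to O4, ending in an aldehyde group, with the benzene ring still on C8. As drawn, that chain has the benzene ring and the aldehyde group cis across C1-C8. Setting the two drawings side by side gives the list of changes. O4-C8 breaks, and no new bond forms between atoms that were apart. O4-C5 rises to a double bond, C1-C8 rises to a double bond, and C5-C1 drops to a single bond. The oxygen thus ends up as a carbonyl oxygen on C5, and the carbon-carbon double bond now stands between C1 and C8. The bromine and the benzene ring stand the same in both drawings.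

Several things stay open. How high is the barrier on the way from this ring to that chain? Where along the path does the transition state lie? Does the path run in one stage, or is there an intermediate on it? At what point has O4-C8 reached half of its change?

The path can now be followed, and two conventions come in for that. The bond orders are of Wiberg's kind, in the IAO basis. What follows is electronic energy at B3LYP-D3(BJ)/def2-SVP in the gas phase wherever nothing else is named, with each barrier counted from the minimum at the reactant end of the path. The pair to look at is O4 and C8, the atoms whose bond is lost. At 2% of the stretch of the path in which the bonds change the electronic energy at B3LYP-D3(BJ)/def2-SVP in the gas phase is 2.4 kcal/mol above the minimum at the reactant end of the path, with O4-C8 at 1.55 Å (bond order 0.85). The overall shape of the energy profile comes next. The path runs in one stage. Then the same carbon-oxygen bond is the one to follow further along the path. O4-C8 reaches half of its change at 61% of the stretch of the path in which the bonds change. The transition state is the next place to look. The transition state lies at 65% of that stretch. Judged by how far the bond changes have come, the transition state is central. As for the height of the climb, the transition state comes with a 23.8 kcal/mol barrier in electronic energy above the minimum at the reactant end of the path at B3LYP-D3(BJ)/def2-SVP in the gas phase, and beside it stands a 29.3 kcal/mol barrier in electronic energy above the minimum at the reactant end of the path at ωB97M-V/def2-TZVP//B3LYP-D3(BJ)/def2-SVP in the gas phase. Beyond the saddle point the same two atoms are the ones to look at again. At 77% of the stretch of the path in which the bonds change the electronic energy at B3LYP-D3(BJ)/def2-SVP in the gas phase is 21.7 kcal/mol above the minimum at the reactant end of the path, with O4-C8 at 2.16 Å (bond order 0.28). At 77% of that stretch the path is not yet at its end: the energy there lies 52.6 kcal/mol above the minimum at the product end of the path. The calculation gives a reaction energy in electronic energy between the minima at the two ends of the path at B3LYP-D3(BJ)/def2-SVP in the gas phase that comes to -30.9 kcal/mol. This step's reaction energy is better taken from ωB97M-V/def2-TZVP, which on the same geometries gives -22.5 kcal/mol.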